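What could the forecaster see? Only the drawn structures, the bonds that change and the question put; no number of the calculation. The drawing is `C[C:4]1(C)O[C:1]1(O)[OH:2].[CH2:3]=[CH2:5]>>C[C:4](C)(O[C:1](O)=[O:2])[CH2:5][CH3:3]`. Partner A is `C[C:4]1(C)O[C:1]1(O)[OH:2]`, which bears C1, O2, C4 and H2, and partner B is `[CH2:3]=[CH2:5]`, which bears C3 and C5. In the drawn ring of partner A three atoms are joined: C1, C4 and an oxygen. C4 carries two methyl groups, and C1 carries two hydroxyl groups, one of them made of O2 and H2.

What has to happen can be read from the structures alone. C3-H2 forms and C4-C5 forms, while O2-H2 breaks and C4-C1 breaks. C1-O2 rises to a double bond, and C5-C3 drops to a single bond. The reacting atoms form a ring of six at the transition state.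

How did the forecaster reason toward a barrier? The forecaster reasoned that opening the small ring should make the stretching of C4-C1 cheaper than that of an ordinary carbon-carbon bond. It reasoned that the two methyl groups on C4 and the two hydroxyl groups on C1 would help this bond to part. The forecaster thought that the plain alkene would keep the barrier from being low. It expected the transfer of a hydrogen along with a new carbon-carbon bond to cost a good deal of reorganisation.

How did it picture the saddle point? The forecaster assumed a reaction that releases much energy, so that the transition state should not come late. It expected the stretch of C4-C1 and a developed C4-C5 contact to push the saddle point back toward the middle. The hydrogen was expected to stand about midway in its transfer, and the ring bond was expected to be strongly lengthened.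

How high is the barrier? For all that comes next, the level is ωB97M-V/def2-TZVP//B3LYP-D3(BJ)/def2-SVP in the gas phase and the energies are given in electronic energy, unless something else is named; a barrier is counted from the separated molecules. The geometry level by itself yields a barrier in electronic energy above the separated molecules at B3LYP-D3(BJ)/def2-SVP in the gas phase that comes to 34.2 kcal/mol. The reference value is a barrier in electronic energy above the separated molecules at ωB97M-V/def2-TZVP//B3LYP-D3(BJ)/def2-SVP in the gas phase that comes to 43.2 kcal/mol. Against this number, the blind forecast of 38.0 kcal/mol for the barrier in electronic energy above the separated molecules at ωB97M-V/def2-TZVP//B3LYP-D3(BJ)/def2-SVP in the gas phase lies 5.2 kcal/mol under the calculated value.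

What does this climb consist of? On the side of distortion, the electronic distortion energy of partner A at B3LYP-D3(BJ)/def2-SVP in the gas phase, 59.4 kcal/mol, is larger than that of partner B, 11.5 kcal/mol. Set against it is an electronic interaction energy of -36.6 kcal/mol between the two distorted partners at the transition state at B3LYP-D3(BJ)/def2-SVP in the gas phase.

Where is the hydrogen? The optimised saddle point has an O2-H2 distance of 1.28 Å at the transition state and a C3-H2 distance of 1.32 Å. The forecast of 1.45 Å for C3-H2 is 0.13 Å longer than the calculated value and counts as a hit. The motion across the saddle point belongs to a single imaginary frequency of 1348i cm-1, and of the stretching of the four forming and breaking bonds in the imaginary mode, O2-H2 makes up 51%.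

How long is the ring bond? It starts from a C4-C1 distance of 1.47 Å at the reactant end of the path. The computed structure shows a C4-C1 distance of 1.74 Å at the transition state. For this bond, the forecast of 2.15 Å for C4-C1 is 0.41 Å longer than the calculated value. The new carbon-carbon contact comes with a C4-C5 distance of 2.36 Å.

How far have the bonds come? Here bond orders are Wiberg bond orders in the IAO basis and charges are IAO charges, at B3LYP-D3(BJ)/def2-SVP. For the two bonds of the hydrogen, O2-H2 stands at 53% of its change in bond order at the transition state, and C3-H2 stands at 48% of its change in bond order. For the two carbon-carbon bonds, C4-C1 stands at 42% of its change in bond order, and C4-C5 stands at 31% of its change in bond order. Over the set, on average the four forming and breaking bonds stand at 43% of their change in bond order. As to where the saddle point lies, the blind forecast that the transition state would be central holds: the saddle point is central.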